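`C/[N:3]=[N+:1](\C)[N-:9]c1ccc(Br)cc1.Cl[C:7]#[CH:6]`

Can you find N3-C7 and N9-C6, the two bonds that have to be made, in this reaction: `C/[N:3]=[N+:1](\C)[N-:9]c1ccc(Br)cc1.Cl[C:7]#[CH:6]>>C[N:3]1[N:1](C)[N:9](c2ccc(Br)cc2)[CH:6]=[C:7]1Cl`? As drawn, from left to right, this step is a 1,3-dipolar cycloaddition of an azimine to an alkyne. Now take each molecule in turn, starting with the azimine. What is it? It is a chain of three nitrogen atoms, N3, N1 and N9. N3 bears a methyl group and is joined by a double bond to N1. N1, the middle atom of the chain, bears a second methyl group and the formal positive charge. N9 bears the formal negative charge and a bromophenyl ring, and a single bond joins it to N1. And the other molecule? It is chloroacetylene, with the triple bond C7-C6. C7 bears the chlorine atom and C6 bears the hydrogen atom. Where do the new bonds go? You join the two ends of the nitrogen chain to the two alkyne carbons. N3, the end with the methyl group, bonds to C7, the carbon with the chlorine. N9, the end with the aryl ring, bonds to C6, the carbon with the hydrogen. No bond breaks outright in this step. You see a change of bond order elsewhere: N3-N1 drops to a single bond, and C7-C6 drops to a double bond. N1-N9 is drawn as a single bond on both sides of the arrow. At the saddle point, N3, N1, N9, C6 and C7 form a ring of five atoms. What is new in the product? A five-membered ring closes through N3-C7 and N9-C6, its one double bond lies between C6 and C7, and the formal charges are gone. Gas phase, electronic energies, barriers from the separated molecules; the geometries come from B3LYP-D3(BJ)/def2-SVP. The barrier of this step: 15.4 kcal/mol at B3LYP/def2-SVP; 7.6 kcal/mol at B3LYP-D3(BJ)/def2-SVP; the move, -7.8 kcal/mol. In its class, 255 steps computed alike, the same change comes to -8.8 kcal/mol in the median and to between -10.2 kcal/mol and -7.4 kcal/mol in eight of ten: this step lies inside that span. A next step of this class computed alike: its barrier at B3LYP/def2-SVP plus the class's median, give or take 1.4 kcal/mol, is what to expect at B3LYP-D3(BJ)/def2-SVP: it held in eight of ten or more of these steps. For this step the sum is 6.6 kcal/mol and the barrier at B3LYP-D3(BJ)/def2-SVP 7.6 kcal/mol: 1.0 kcal/mol apart, within the allowance.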